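`C/[C:9](=[N:1]/[OH:6])[C:8](N)=O`

Four atoms carry every change in this step: N1, O6, C8 and C9, and at the saddle point they form a ring of four. In the reactant `C/[C:9](=[N:1]/[OH:6])[C:8](N)=O` three of the ring's edges are there as bonds: O6 is bonded to N1, N1 is doubly bonded to C9, and C9 holds the amide carbon C8. The fourth edge, between C8 and O6, is open.

What has to happen along these edges? The hydroxyl group on N1 ends on the amide carbon, so C8-O6 forms. The link between the two carbon atoms, C8-C9, breaks, and O6-N1 breaks as well. What remains between C9 and N1 is the triple bond of the nitrile. Two molecules leave the ring, `C[C:9]#[N:1]` and `N[C:8](=O)[OH:6]`.

Where do the geometries come from? The saddle point and the minima on both sides of it were optimised at B3LYP-D3(BJ)/def2-SVP in the gas phase. Each further level enters as a single point on these structures.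

How high is the saddle point, and how does the answer depend on the level that is asked? A convention is needed for this question: energies are given in electronic energy at B3LYP-D3(BJ)/def2-SVP in the gas phase, unless something else is named, and a barrier is counted from the minimum at the reactant end of the path.

The geometry's own level comes at the start. For the passage through the four-membered ring the calculation finds a 58.9 kcal/mol barrier in electronic energy above the minimum at the reactant end of the path at B3LYP-D3(BJ)/def2-SVP in the gas phase.

What remains when the dispersion term is left away and everything else is kept? The single points then yield a 59.1 kcal/mol barrier in electronic energy above the minimum at the reactant end of the path at B3LYP/def2-SVP//B3LYP-D3(BJ)/def2-SVP in the gas phase.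

What does the next level in the row say, with another functional and another basis set? Here the result is a 63.9 kcal/mol barrier in electronic energy above the minimum at the reactant end of the path at M06-2X/def2-TZVP//B3LYP-D3(BJ)/def2-SVP in the gas phase.

And the fourth level? It returns a 59.4 kcal/mol barrier in electronic energy above the minimum at the reactant end of the path at ωB97M-V/def2-TZVP//B3LYP-D3(BJ)/def2-SVP in the gas phase.

How does the energy of the two products stand against that of the reactant? At the geometry's own level the step has a reaction energy in electronic energy between the minima at the two ends of the path at B3LYP-D3(BJ)/def2-SVP in the gas phase that comes to -41.5 kcal/mol. With the dispersion term left away there is a reaction energy in electronic energy between the minima at the two ends of the path at B3LYP/def2-SVP//B3LYP-D3(BJ)/def2-SVP in the gas phase that comes to -43.2 kcal/mol. The third level has a reaction energy in electronic energy between the minima at the two ends of the path at M06-2X/def2-TZVP//B3LYP-D3(BJ)/def2-SVP in the gas phase that comes to -47.2 kcal/mol, and the fourth has a reaction energy in electronic energy between the minima at the two ends of the path at ωB97M-V/def2-TZVP//B3LYP-D3(BJ)/def2-SVP in the gas phase that comes to -45.5 kcal/mol.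

Now the barriers are set against the value of the geometry's own level, in the same order. As for the dispersion term, at B3LYP-D3(BJ)/def2-SVP, in electronic energy, the D3(BJ) dispersion term moves the barrier, counted from the minimum at the reactant end of the path, by 0.2 kcal/mol, which counts as about the same.

How large is the shift for the third level? In the computed energies, going from B3LYP-D3(BJ)/def2-SVP to M06-2X/def2-TZVP//B3LYP-D3(BJ)/def2-SVP, in electronic energy in the gas phase, raises the barrier, counted from the minimum at the reactant end of the path, by 4.9 kcal/mol.

One shift is still open, that of the fourth level: going from B3LYP-D3(BJ)/def2-SVP to ωB97M-V/def2-TZVP//B3LYP-D3(BJ)/def2-SVP, in electronic energy in the gas phase, moves the barrier, counted from the minimum at the reactant end of the path, by 0.5 kcal/mol, which counts as about the same.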